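`C[Si](C)(C)C/[C:2](=[CH:6]/[CH:5]=[CH2:4])[CH:3]=[CH2:8]>>C[Si](C)(C)C[C:2]1=[CH:3][CH2:8][CH2:4][CH:5]=[CH:6]1`

`CC(=O)c1ccc(/[C:2](=[CH:6]/[CH:5]=[CH2:4])[CH:3]=[CH2:8])cc1>>CC(=O)c1ccc([C:2]2=[CH:3][CH2:8][CH2:4][CH:5]=[CH:6]2)cc1`

The two reactions shown share their class: either one, taken from left to right as drawn, is a 6 pi electrocyclic ring closure.

The (trimethylsilyl)methyl member and the 4-acetylphenyl member start from the same open chain of six carbons, running C4, C5, C6, C2, C3, C8, with three double bonds along it. Each right-hand side is a six-membered ring built from those same six carbons. The new bond is C4-C8, a single bond that joins the two chain ends, each a terminal methylene on the left-hand side, and closes the ring. The double bonds of the left-hand side are gone: C4-C5, C6-C2 and C3-C8 each drops to a single bond. C5-C6 and C2-C3 each rises to a double bond, and these two are the double bonds of the ring.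

The one thing changed from one member to the other is the group on C2. In the (trimethylsilyl)methyl member it is a methylene carbon carrying a silicon atom with three methyl groups. In the 4-acetylphenyl member it is a benzene ring, joined to C2 through one ring carbon, with an acetyl group at the para position. On both sides of both reactions the group stands directly on C2, an atom whose bonds change, while C2 itself is neither end of C4-C8. The silicon atom and the acetyl group lie beyond the atom attached to C2, with no changing bond next to them.

What is compared throughout is the electronic reaction energy at B3LYP-D3(BJ)/def2-SVP; which member has the lower, that is the more negative, reaction energy is said only for differences above 1.0 kcal/mol; either member's reaction energy is a difference between the reactant and the product, each at its lowest located minimum: right-hand side less left-hand side; in the solvent model no structure is relaxed again: reactants and products stand as optimised in the gas phase.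

The (trimethylsilyl)methyl member's reaction energy in the gas phase amounts to -17.4 kcal/mol, the 4-acetylphenyl member's to -18.8 kcal/mol; the two differ by 1.4 kcal/mol, with the 4-acetylphenyl member the lower.

The (trimethylsilyl)methyl member has a reaction energy of -16.3 kcal/mol in a conductor-like polarizable continuum model of acetonitrile, the 4-acetylphenyl member one of -18.4 kcal/mol; the two differ by 2.1 kcal/mol, with the 4-acetylphenyl member the lower.

Subtracting the (trimethylsilyl)methyl member's reaction energy from the 4-acetylphenyl member's gives the energy of a formal exchange: the 4-acetylphenyl member's reaction forwards, the (trimethylsilyl)methyl member's backwards.

On going from the gas phase to the conductor-like model of acetonitrile the reaction energy of the (trimethylsilyl)methyl member shifts by +1.1 kcal/mol, the one of the 4-acetylphenyl member by +0.4 kcal/mol; that takes the difference from -1.4 kcal/mol to -2.1 kcal/mol: a change of 0.7 kcal/mol.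

For this class the count runs over 146 pairs, which draw on 97 reactions: this change of medium shifts a reaction energy by 0.4 kcal/mol and the difference within a pair by 0.2 kcal/mol, median sizes; in eight pairs out of ten the difference changes by at most 0.6 kcal/mol; 101 pairs can be ranked in the gas phase, and in the conductor-like model of acetonitrile the ranking is unchanged in 92, reversed in none and lost, as too close, in 9; the pairs counted for the class include this pair.

For a pair of the class that was not counted, no correction is applied: the difference in the gas phase is taken over in the conductor-like model of acetonitrile, and eight times out of ten that misses by 0.6 kcal/mol or less; the ranking is kept in 92 of 101 ranked pairs; for a single reaction energy the median shift is 0.4 kcal/mol: at least twice a difference's 0.2 kcal/mol; agreement between the two settings is counted; the accuracy of the continuum model is a separate matter.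

This pair's own difference changes by 0.7 kcal/mol between the two settings, outside the rule's 0.6 kcal/mol; in the gas phase as in the conductor-like model of acetonitrile, the lower reaction energy belongs to the 4-acetylphenyl member.

How often such an estimate holds was counted on some computed cases of the class; for further cases it may hold less often.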